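`CCOC(=O)[C:5]1=[CH:9][S:7][C@@H:8]1C>>CCOC(=O)/[C:5]([CH:9]=[S:7])=[CH:8]\C`

`COc1ccc([C:5]2=[CH:9][S:7][C@@H:8]2C)cc1>>COc1ccc(/[C:5]([CH:9]=[S:7])=[CH:8]\C)cc1`

Each of the two reactions drawn here, read from left to right, is a four-electron ring opening of a 2H-thiete.

The single change between the two structures is the group on C5: an ethoxycarbonyl group in the ethoxycarbonyl member, a 4-methoxyphenyl group in the 4-methoxyphenyl member. In the ethoxycarbonyl member, the carbonyl carbon of the ester is the atom attached to C5; in the 4-methoxyphenyl member, that atom is a carbon of the benzene ring, which carries the methoxy group at the para position. Each reactant is a four-membered ring of three carbons and one sulfur. Within the ring, C5 is double-bonded to C9, C9 is joined to S7, S7 to C8, and C8 back to C5. C9 bears a hydrogen, and C8, a stereocentre, bears a hydrogen and a methyl group. In both reactions, S7-C8 breaks and the ring opens. As drawn, S7-C9 rises to a double bond, C5-C8 rises to a double bond, and C9-C5 drops to a single bond. The varied group sits on C5, which gains and loses no bond as drawn, and C5 stands next to C8, which loses its bond to S7. Each product is an open chain: C9 and S7 form a thioaldehyde end on C5, and C8 carries the methyl group and a hydrogen.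

A gap is called only where it is larger than 1.0 kcal/mol; one set of geometries, from B3LYP-D3(BJ)/def2-SVP, serves both kinds of energy, and the harmonic frequencies come from there too; the two barriers have the same kind of zero: the reactant at its lowest located minimum; every barrier below is computed at B3LYP-D3(BJ)/def2-SVP in the gas phase; a zero-point-corrected energy holds the electronic energy and the zero-point energy of the harmonic vibrations.

In electronic energy, the ethoxycarbonyl member has a barrier of 20.2 kcal/mol and the 4-methoxyphenyl member one of 22.3 kcal/mol; between the two lies a gap of 2.1 kcal/mol, the ethoxycarbonyl member being the lower.

In the zero-point-corrected energy the barrier is 18.8 kcal/mol for the ethoxycarbonyl member and 21.0 kcal/mol for the 4-methoxyphenyl member; the ethoxycarbonyl member's is the lower by 2.2 kcal/mol.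

From electronic energy to the zero-point-corrected energy the ethoxycarbonyl member's barrier moves by -1.4 kcal/mol and the 4-methoxyphenyl member's by -1.3 kcal/mol; taken as the 4-methoxyphenyl member's barrier less the ethoxycarbonyl member's, the gap is +2.1 kcal/mol in electronic energy and +2.2 kcal/mol in the zero-point-corrected energy, a move of 0.1 kcal/mol.

Among 114 counted pairs that 91 reactions of the class form, barriers move by 1.1 kcal/mol in the median, gaps by 0.1 kcal/mol, each taken without its sign; in eight of ten pairs the gap moves by 0.4 kcal/mol at most; among the 72 pairs with a called gap in electronic energy the order is the same in the zero-point-corrected energy for 71, the other way round for none and too close to call for 1; the count takes in this pair too.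

With a further pair of the class in view, the estimate of the gap in the zero-point-corrected energy is the gap in electronic energy, to within 0.4 kcal/mol in eight cases of ten; the barriers themselves move at least twice as far: 1.1 kcal/mol in the median against 0.1 kcal/mol; the 0.4 kcal/mol comes from the spread of the gaps' moves and says nothing of the error of the harmonic treatment.

This pair's gap moves by 0.1 kcal/mol, within the allowance of 0.4 kcal/mol; the pair's order holds: the ethoxycarbonyl member has the lower barrier in electronic energy and in the zero-point-corrected energy.

How often such an estimate holds was counted on some computed cases of the class; for further cases it may hold less often.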